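`C[C:5](/[CH:7]=[N:3]/O)=[CH:4]\N`

A: Start with the ring in which the bonds change. At the saddle point the reacting atoms N3, C7, C5 and C4 form a ring of four atoms. The open chain is `C[C:5](/[CH:7]=[N:3]/O)=[CH:4]\N`, and it closes to `C[C:5]1=[CH:7][N:3](O)[CH:4]1N`.

B: Walk me through the connectivity as drawn.

A: C5 carries the methyl group and sits between C7 and C4. C7 is doubly bonded to N3, which bears the hydroxyl group. C4 is doubly bonded to C5 and bears the amino group. The two ends of this chain are N3 and C4.

B: And the changes?

A: C4-N3 forms. C5-C4 drops to a single bond. C5-C7 rises to a double bond. C7-N3 drops to a single bond. One new bond, three bonds that shift, no bond that breaks.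

B: Where were the geometries found?

A: The saddle point and the minima on both sides of it were optimised at B3LYP-D3(BJ)/def2-SVP in the gas phase. Every other level is a single point on those geometries.

B: Then the questions are plain. How high is the climb at the geometry's own level? How much does the number move when the level changes? State your convention before any energy.

A: Gladly: unless something else is named, an energy here is an electronic energy at B3LYP-D3(BJ)/def2-SVP in the gas phase, and a barrier is counted from the minimum at the reactant end of the path. For the ring closure the calculation gives a barrier in electronic energy above the minimum at the reactant end of the path at B3LYP-D3(BJ)/def2-SVP in the gas phase that comes to 33.9 kcal/mol.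

B: And where does the product minimum lie?

A: The calculation gives a reaction energy of 26.0 kcal/mol in electronic energy between the minima at the two ends of the path at B3LYP-D3(BJ)/def2-SVP in the gas phase.

B: Now go through the other levels, one name at a time.

A: The next calculation gives a barrier in electronic energy above the minimum at the reactant end of the path at M06-2X/def2-TZVP//B3LYP-D3(BJ)/def2-SVP in the gas phase that comes to 34.3 kcal/mol. As for the shift, in electronic energy in the gas phase, the change from B3LYP-D3(BJ)/def2-SVP to M06-2X/def2-TZVP//B3LYP-D3(BJ)/def2-SVP moves the barrier, counted from the minimum at the reactant end of the path, by 0.4 kcal/mol, which counts as about the same.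

B: Its reaction energy?

A: That calculation gives a reaction energy of 22.0 kcal/mol in electronic energy between the minima at the two ends of the path at M06-2X/def2-TZVP//B3LYP-D3(BJ)/def2-SVP in the gas phase.

B: One level remains. Take the reaction energy this time, then the barrier.

A: The calculation gives a reaction energy of 20.7 kcal/mol in electronic energy between the minima at the two ends of the path at ωB97M-V/def2-TZVP//B3LYP-D3(BJ)/def2-SVP in the gas phase. For the climb to the saddle point it gives a barrier in electronic energy above the minimum at the reactant end of the path at ωB97M-V/def2-TZVP//B3LYP-D3(BJ)/def2-SVP in the gas phase that comes to 32.9 kcal/mol.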